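Let us put on the board what the forecaster could see: the open chain `C=[C:3]=[C:4](C)/[C:9](N)=[N:2]\C`, the closed product `C=[C:3]1[N:2](C)[C:9](N)=[C:4]1C`, the list of bonds that change, and the method to be used. What it could see ends there; the energies, distances and bond orders of the calculation were hidden from it.

We read the drawing ourselves. N2 carries a methyl group and is double-bonded to C9, which bears the amino group. C9 is joined to C4, which carries a methyl group, and C4 is double-bonded to C3, the middle carbon of the allene. In the product N2-C3 forms. C4-C3 drops to a single bond, C9-C4 rises to a double bond, and C9-N2 drops to a single bond. The outer double bond of the allene stays as a methylene group on C3. The reacting atoms make a ring of four.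

Now the forecast. The forecaster reasoned that the amino group on C9 should push electron density toward N2 and make it a better nucleophile toward C3. It reasoned that the middle carbon of the allene would be the electrophilic partner, so that the barrier should come down against a closure of a pure hydrocarbon chain. The forecaster thought that the methyl groups would matter little. It still expected a real cost for bending the middle allene carbon and the imine nitrogen into a ring of four with so many bonds reorganizing, and it guessed its barrier on that balance. The forecaster assumed that the closure would change the energy only slightly between its two ends. From that it expected a partly made new bond and a ring geometry midway between open and closed.

We turn to the calculation, geometry to begin with. On the course of the closure, the path runs in one stage. The saddle point has a single imaginary frequency of 623i cm-1, and the calculation gives an N2-C3 distance of 2.09 Å at the transition state; at the far end we find an N2-C3 distance of 1.47 Å at the product end of the path. A word on conventions: bond orders are Wiberg bond orders in the IAO basis and charges are IAO charges, at B3LYP-D3(BJ)/def2-SVP. The calculation gives a bond order of 0.47 for N2-C3 at the transition state, and N2-C3 stands at 46% of its change in bond order. Around the ring it gives a bond order of 1.46 for C4-C3, a bond order of 1.26 for C9-C4 and a bond order of 1.29 for C9-N2. What of the nucleophile and its partner? For the nitrogen the calculation gives a charge of -0.35 e on N2 at the reactant end of the path and a charge of -0.36 e on N2 at the transition state. For the carbon it gives a charge of 0.03 e on C3 at the reactant end of the path and a charge of 0.11 e on C3 at the transition state.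

How high is the climb? For the energies, the level is ωB97M-V/def2-TZVP//B3LYP-D3(BJ)/def2-SVP in the gas phase and the energies are given in electronic energy, unless something else is named; a barrier is counted from the minimum at the reactant end of the path. According to the calculation, the same saddle point gives a barrier in electronic energy above the minimum at the reactant end of the path in the gas phase of 42.5 kcal/mol at B3LYP-D3(BJ)/def2-SVP, 46.5 kcal/mol at M06-2X/def2-TZVP and 45.0 kcal/mol at ωB97M-V/def2-TZVP. Between the two minima it gives a reaction energy of 3.2 kcal/mol in electronic energy between the minima at the two ends of the path at ωB97M-V/def2-TZVP//B3LYP-D3(BJ)/def2-SVP in the gas phase.

Then the guesses, one at a time. On the new bond: the blind forecast of 2.00 Å for N2-C3 at the transition state came out 0.09 Å too short, which counts as a hit. On the place of the saddle point along the path: the blind forecast that the transition state would be central holds: the saddle point is central. On the height: the blind forecast of 28.0 kcal/mol for the barrier in electronic energy above the minimum at the reactant end of the path at ωB97M-V/def2-TZVP//B3LYP-D3(BJ)/def2-SVP in the gas phase came out 17.0 kcal/mol too low.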